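What happens to this molecule in this step, and how high is its barrier?

Start with the reaction as drawn, `C/[N:3]=[C:2](\C)[O:6][C:4](=O)c1cccc([N+](=O)[O-])c1>>C[N:3]([C:2](C)=[O:6])[C:4](=O)c1cccc([N+](=O)[O-])c1`, and look at the groups on its reacting atoms. As drawn, from left to right, this step is a Mumm rearrangement.

Take the reactant, `C/[N:3]=[C:2](\C)[O:6][C:4](=O)c1cccc([N+](=O)[O-])c1`, one atom at a time. N3 carries a methyl group and is joined to C2 by a double bond. C2 carries a second methyl group and a single bond to O6. O6 is the bridge of the molecule, and its other bond goes to C4. C4 is a carbonyl carbon: it bears its own carbonyl oxygen and a benzene ring, and that ring has a nitro group meta to the carbon attached to C4.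

Now follow the chain N3, C2, O6, C4. N3 and C4 sit at its two ends and share no bond in the reactant. The carbonyl group at C4, with its ring, stands on O6 on the left of the arrow and on N3 on the right, so it changes its partner atom. N3-C4 forms and O6-C4 breaks. C2-O6 rises to a double bond, and C2-N3 drops to a single bond. The methyl groups on N3 and C2, the carbonyl oxygen on C4 and the ring with its nitro group are drawn alike on both sides.

What is new in the product, `C[C:2](=[O:6])[N:3](C)[C:4](=O)c1cccc([N+](=O)[O-])c1`, is a nitrogen with two carbonyl groups on it: N3 now bears C2 and C4 beside its methyl group, and O6 is the carbonyl oxygen of C2.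

Both barriers are electronic energies in the gas phase, counted from the reactant at its lowest located minimum, on geometries from B3LYP-D3(BJ)/def2-SVP. This step's barrier is 19.9 kcal/mol at B3LYP-D3(BJ)/def2-SVP and 20.4 kcal/mol at ωB97M-V/def2-TZVP: it moves by +0.5 kcal/mol. For that change the class's median is +1.9 kcal/mol over 39 steps computed alike; eight of ten lie between +0.8 kcal/mol and +2.7 kcal/mol; this step lies under the lower end of that span. For a next step of this class computed alike: add the class's median to the barrier at B3LYP-D3(BJ)/def2-SVP and allow for 1.1 kcal/mol: so near the sum came to the barrier at ωB97M-V/def2-TZVP in eight of ten or more of these steps. This step's own sum, 21.8 kcal/mol, misses its barrier at ωB97M-V/def2-TZVP by 1.4 kcal/mol: more than the allowance.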